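`COC(=O)[C:6](C#N)=[N+:9]=[N-:5].CS[C:2]#[CH:8]`

Notes to self, cycloaddition of the diazo compound with the thioalkyne. The ring in which the bonds change has five atoms at the saddle point: C6, N9, N5, C8 and C2, with the ester carbonyl group s-cis to the reacting C6-N9 double bond. The whole step reads `COC(=O)[C:6](C#N)=[N+:9]=[N-:5].CS[C:2]#[CH:8]>>COC(=O)[C@@:6]1(C#N)[N:9]=[N:5][CH:8]=[C:2]1SC`.

What the drawings say. In `COC(=O)[C:6](C#N)=[N+:9]=[N-:5]` the carbon C6 carries the ester group and the cyano group and is tied to N9, which is tied to the terminal N5. In `CS[C:2]#[CH:8]` the alkyne carbon C2 bears the methylthio group and C8 bears the hydrogen. Two bonds form: C6-C2 is a new bond, and N5-C8 is a new bond. C6-N9 drops to a single bond, and C2-C8 drops from a triple to a double bond. The product `COC(=O)[C@@:6]1(C#N)[N:9]=[N:5][CH:8]=[C:2]1SC` is a five-membered heterocycle; C6 is now a quaternary stereocentre next to the sulfur-bearing C2.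

Questions to carry along: how high is the saddle point above the two free molecules, how does the energy of reaction come out, and by how much does each number differ when the level named beside it is another one?

Convention for everything below: barriers are counted from the separated molecules; unless something else is named they are given in electronic energy, in the gas phase, at B3LYP-D3(BJ)/def2-SVP. All stationary points were optimised at that level; every other level is a single point on those structures.

At the geometry's own level the calculation finds a 14.5 kcal/mol barrier in electronic energy above the separated molecules at B3LYP-D3(BJ)/def2-SVP in the gas phase. The step comes with a reaction energy of -43.2 kcal/mol in electronic energy between the separate, relaxed molecules of the two sides at B3LYP-D3(BJ)/def2-SVP in the gas phase.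

Now the other levels, taken one after another by their names. The next single point yields a 13.1 kcal/mol barrier in electronic energy above the separated molecules at B3LYP-D3(BJ)/6-31G(d)//B3LYP-D3(BJ)/def2-SVP in the gas phase. Against the home value, in electronic energy in the gas phase, the change from B3LYP-D3(BJ)/def2-SVP to B3LYP-D3(BJ)/6-31G(d)//B3LYP-D3(BJ)/def2-SVP lowers the barrier, counted from the separated molecules, by 1.4 kcal/mol. Here the two sides are separated by a reaction energy of -47.2 kcal/mol in electronic energy between the separate, relaxed molecules of the two sides at B3LYP-D3(BJ)/6-31G(d)//B3LYP-D3(BJ)/def2-SVP in the gas phase.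

The single point after that has a 17.9 kcal/mol barrier in electronic energy above the separated molecules at B3LYP-D3(BJ)/def2-TZVP//B3LYP-D3(BJ)/def2-SVP in the gas phase. In electronic energy in the gas phase, the change from B3LYP-D3(BJ)/def2-SVP to B3LYP-D3(BJ)/def2-TZVP//B3LYP-D3(BJ)/def2-SVP raises the barrier, counted from the separated molecules, by 3.4 kcal/mol. Alongside stands a reaction energy of -37.6 kcal/mol in electronic energy between the separate, relaxed molecules of the two sides at B3LYP-D3(BJ)/def2-TZVP//B3LYP-D3(BJ)/def2-SVP in the gas phase.

Next a level with another name in front, for which I note a 17.1 kcal/mol barrier in electronic energy above the separated molecules at PBE0-D3(BJ)/def2-TZVP//B3LYP-D3(BJ)/def2-SVP in the gas phase. In electronic energy in the gas phase, the change from B3LYP-D3(BJ)/def2-SVP to PBE0-D3(BJ)/def2-TZVP//B3LYP-D3(BJ)/def2-SVP raises the barrier, counted from the separated molecules, by 2.6 kcal/mol. Its companion is a reaction energy of -46.8 kcal/mol in electronic energy between the separate, relaxed molecules of the two sides at PBE0-D3(BJ)/def2-TZVP//B3LYP-D3(BJ)/def2-SVP in the gas phase.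

Then the two remaining levels. As for the one, in electronic energy in the gas phase, the change from B3LYP-D3(BJ)/def2-SVP to ωB97X-D/def2-SVP//B3LYP-D3(BJ)/def2-SVP raises the barrier, counted from the separated molecules, by 5.5 kcal/mol. As for the other, in electronic energy in the gas phase, the change from B3LYP-D3(BJ)/def2-SVP to ωB97X-D/6-311+G(d,p)//B3LYP-D3(BJ)/def2-SVP raises the barrier, counted from the separated molecules, by 7.3 kcal/mol.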